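Two molecules meet in this case, and the groups on their reacting atoms can be read directly from the drawings. In `N#C[C:7]#[N+:2][O-:1]` a cyano group sits on C7, which is tied by a triple bond to N2, and N2 in turn is tied to O1; N2 carries a formal positive charge and O1 a formal negative one. In `C/[CH:4]=[CH:6]\Cl` the double bond joins C4, which bears a methyl group and one hydrogen, to C6, which bears chlorine and one hydrogen. Neither partner has anything that must leave, and the reaction as drawn is an addition of one to the other: `N#C[C:7]#[N+:2][O-:1].C/[CH:4]=[CH:6]\Cl>>C[C@@H:4]1[O:1][N:2]=[C:7](C#N)[C@@H:6]1Cl`.

What must change can be counted from those drawings. Two bonds form, C7-C6 and O1-C4, and each links one partner to the other. C7-N2 drops to a double bond, and C6-C4 drops to a single bond. The three-atom chain and the two carbons of the double bond therefore close a five-membered ring in the product, running O1, N2, C7, C6, C4 and back to O1. The pairing as drawn puts the carbon bearing chlorine next to the carbon bearing the cyano group, and it puts the carbon bearing the methyl group on the ring oxygen. The cyano group, the methyl group and the chlorine all stay outside the ring, each on its original atom, and C4 and C6 become stereocentres. At the saddle point of this step the reacting atoms C7, N2, O1, C4 and C6 form a ring of five atoms.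

No structure was relaxed in a solvent: each number there rests on single points at the gas-phase geometries and is set against the gas phase; energies are electronic, at B3LYP-D3(BJ)/def2-SVP, the barrier counted from the complex of the two partners; 0.5 kcal/mol or less counts as about the same. For this saddle point the calculation finds a barrier of 17.0 kcal/mol in the gas phase. With the conductor-like model, acetonitrile lowers the barrier by 0.4 kcal/mol; toluene lowers it by 0.2 kcal/mol: both count as about the same as in the gas phase. With SMD, acetonitrile lowers the barrier by 0.6 kcal/mol; toluene leaves it unchanged to the tenth of a kcal/mol: the second counts as about the same as in the gas phase. Which of the two continuum models is used, the conductor-like one or SMD, moves the barrier by no more than 0.5 kcal/mol for either solvent. Charges are IAO charges. The labelled atoms are the oxygen O1, the nitrogen N2, the carbon C7 that bears the cyano group, and the carbons C4 and C6 of the double bond; at them C7-C6 and O1-C4 form, C7-N2 drops to a double bond, and C6-C4 drops to a single bond. At the transition state the labelled atoms bear 0.18 e less charge, signs aside, than at the reactant end of the path. Of every 100 steps computed alike whose labelled atoms bear over 0.10 e less charge, signs aside, at the transition state, acetonitrile in the conductor-like model lowers the barrier in 31, leaves it about the same in 37 and raises it in 32: this step is one of the 37 with about the same barrier; in SMD acetonitrile lowers this step's barrier.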